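Start with what is drawn. What has to be known first is which atoms can meet. In `[N-:4]=[N+:1]=[O:6]` the atoms N4, N1 and O6 stand in a chain with N1 in the middle. N4 bears a formal negative charge and N1 a formal positive one, and the two ends of the chain are different elements. In `COc1ccc(C[C:3]#[CH:5])cc1` a triple bond joins C3 and C5. C3 carries a methylene group that leads to a benzene ring with a methoxy group on it, while C5 carries a hydrogen atom. Each end of the chain can therefore meet either end of the triple bond, and there are two ways to close a ring of five atoms.

Which bonds does each way make? On the path named substituted carbon at oxygen, drawn as `[N-:4]=[N+:1]=[O:6].COc1ccc(C[C:3]#[CH:5])cc1>>COc1ccc(C[c:3]2[o:6][n:1][n:4][cH:5]2)cc1`, O6-C3 forms and N4-C5 forms, and the product is `COc1ccc(Cc2cnno2)cc1`. On the path named substituted carbon at nitrogen, drawn as `[N-:4]=[N+:1]=[O:6].COc1ccc(C[C:3]#[CH:5])cc1>>COc1ccc(C[c:3]2[n:4][n:1][o:6][cH:5]2)cc1`, O6-C5 forms and N4-C3 forms, and the product is `COc1ccc(Cc2conn2)cc1`. Each path has a transition state in which the reacting atoms form a ring of five atoms.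

What might one expect from the structures alone? The forecaster reasoned that the filled orbital of the alkyne would feed the empty orbital of the dipole. It reasoned that this empty orbital would sit mostly on N4. The benzyl arm on C3 was expected to make the filled orbital largest on C5. C3 should then be the better site for O6. The forecaster also thought, mistakenly, that placing N4 on the bare carbon C5 would keep the dipole clear of the benzyl arm: either path puts one end of the dipole on C3, which carries that arm. The forecaster expected that the substituted carbon at oxygen path would have the lower barrier.

Unless something else is named, an energy here is an electronic energy at ωB97M-V/def2-TZVP on geometries from B3LYP-D3(BJ)/def2-SVP in the gas phase, and a barrier is counted from the separated molecules. The blind forecast that the substituted carbon at oxygen path would have the lower barrier does not hold: the barrier in electronic energy above the separated molecules at ωB97M-V/def2-TZVP//B3LYP-D3(BJ)/def2-SVP in the gas phase on the substituted carbon at oxygen path, 27.9 kcal/mol, and that on the substituted carbon at nitrogen path, 28.7 kcal/mol, are about the same.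

How wide is the gap, then? The barrier in electronic energy above the separated molecules at ωB97M-V/def2-TZVP//B3LYP-D3(BJ)/def2-SVP in the gas phase of the substituted carbon at nitrogen path and that of the substituted carbon at oxygen path lie 0.8 kcal/mol apart, which counts as about the same. What may be said of the two paths on that gap? The substituted carbon at oxygen path and the substituted carbon at nitrogen path lie too close to name a winner.

A sceptic next asks what the two transition states look like, and for that a measure of bond change is needed: the bond orders are of Wiberg's kind, in the IAO basis, at B3LYP-D3(BJ)/def2-SVP. How far have the new bonds come on the path named substituted carbon at oxygen? O6-C3 stands at 21% of its change in bond order at the transition state of the substituted carbon at oxygen path, and N4-C5 stands at 31% of its change in bond order. And on the other path? O6-C5 stands at 25% of its change in bond order at the transition state of the substituted carbon at nitrogen path, and N4-C3 stands at 30% of its change in bond order. Do the two means differ? The mean share of their change in bond order that the two forming bonds have made at the transition state of the substituted carbon at oxygen path, 26%, and that at the transition state of the substituted carbon at nitrogen path, 27%, are about the same. Where on the path do these saddle points stand? The transition state is early in both paths.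

A mean says nothing about balance, so how evenly do the two forming bonds share the change? The synchronicity at the transition state of the substituted carbon at nitrogen path, 0.91, is larger than that at the transition state of the substituted carbon at oxygen path, 0.81.

Where do the two paths end? The reaction energy in electronic energy between the separate, relaxed molecules of the two sides at ωB97M-V/def2-TZVP//B3LYP-D3(BJ)/def2-SVP in the gas phase on the substituted carbon at oxygen path, -48.0 kcal/mol, is lower than that on the substituted carbon at nitrogen path, -45.4 kcal/mol.

One question remains: what do the barriers look like at the level used for the geometries? The barrier in electronic energy above the separated molecules at B3LYP-D3(BJ)/def2-SVP in the gas phase on the substituted carbon at nitrogen path, 23.1 kcal/mol, is higher than that on the substituted carbon at oxygen path, 22.0 kcal/mol.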